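What barrier does the step `CC(C)(C)[C:4]([O:6][CH2:7][C:9]#[CH:8])=[CH2:3]>>CC(C)(C)[C:4](=[O:6])[CH2:3][CH:8]=[C:9]=[CH2:7]` have in two kinds of calculation, and what allowance does a next step of its class need?

Take the bonds that have to be made and broken: C3-C8 has to be made, and O6-C7 has to be broken. As drawn, from left to right, this step is a propargyl Claisen-type [3,3]-sigmatropic rearrangement to an allene.

Now the reactant, atom by atom. `[CH:8]#[C:9][CH2:7][O:6][C:4](=[CH2:3])C(C)(C)C` is an ether, and O6 is its centre: it holds C4 on one side and C7 on the other. C4 belongs to a carbon-carbon double bond, C3-C4, and C3 is a methylene end with two hydrogens. C4 also carries the tert-butyl group, the one substituent on the reacting atoms apart from hydrogen. On the other side of O6, C7 is a methylene carbon with two hydrogens, joined to C9. C9 holds no hydrogen and is tied by a triple bond to C8, the terminal alkyne carbon, which bears one hydrogen. Read from end to end, C3, C4, O6, C7, C9 and C8 form an open chain, and its two ends, C3 and C8, are the pair that has to be joined.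

Four other bonds change their order along that chain. C4-O6 rises to a double bond, C3-C4 drops to a single bond, C7-C9 rises to a double bond, and C9-C8 drops from a triple bond to a double bond. At the saddle point the six reacting atoms form a ring of six atoms.

In `[CH2:7]=[C:9]=[CH:8][CH2:3][C:4](=[O:6])C(C)(C)C`, O6 is a ketone oxygen on C4, which keeps the tert-butyl group, and C3 is now a methylene link between C4 and C8. C8, with its hydrogen, starts an allene that runs through C9 to the methylene end C7.

Electronic energies in the gas phase, barriers from the reactant at its lowest located minimum; both levels on geometries from B3LYP-D3(BJ)/def2-SVP. This step's barrier reads 26.6 kcal/mol at B3LYP-D3(BJ)/def2-SVP and 26.0 kcal/mol at B3LYP-D3(BJ)/def2-TZVP, a move by -0.6 kcal/mol. The class's own record, 112 steps computed alike: a median move of -1.1 kcal/mol, eight of ten from -1.8 kcal/mol to +0.3 kcal/mol: this step lies inside that span. Add the class's median to a barrier at B3LYP-D3(BJ)/def2-SVP: in eight of ten or more of these steps the sum lay within 1.4 kcal/mol of the barrier at B3LYP-D3(BJ)/def2-TZVP; on a next step of the class allow for as much. For this step the sum is 25.5 kcal/mol and the barrier at B3LYP-D3(BJ)/def2-TZVP 26.0 kcal/mol: 0.5 kcal/mol apart, within the allowance; without the median added the miss is 0.6 kcal/mol; this step is itself among the 112 steps counted.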